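The bonds to be made, and those whose order changes, run between the labelled atoms of the reaction as drawn: `C=CC[N+:8](=[CH2:7])[O-:6].COC(=O)O[CH:5]=[CH2:4]>>C=CC[N:8]1[CH2:7][C@@H:5](OC(=O)OC)[CH2:4][O:6]1`. As drawn, from left to right, this step is a 1,3-dipolar cycloaddition of a nitrone to an alkene. The nitrone `C=CC[N+:8](=[CH2:7])[O-:6]` brings three reacting atoms: the methylene carbon C7, doubly bonded to N8, and the oxygen O6, singly bonded to N8. N8 bears the formal positive charge and an allyl group, and O6 bears the formal negative charge. The alkene `[CH2:4]=[CH:5]OC(=O)OC` is vinyl methyl carbonate. Its double bond joins C4, a terminal methylene carbon, to C5, which bears one hydrogen and the oxygen of the methyl carbonate group. Two bonds form. C7-C5 forms between the nitrone carbon and the alkene carbon that bears the carbonate oxygen. O6-C4 forms between the nitrone oxygen and the terminal alkene carbon. In the same step C7-N8 drops to a single bond, and C5-C4 drops to a single bond. N8-O6 is drawn as a single bond in the nitrone and in the product. The double bond of the allyl group and the bonds of the carbonate group stand outside the list of changes. At the saddle point the reacting atoms form a ring of five atoms, and the shape is exo. New in the product is a five-membered isoxazolidine ring, in which the nitrogen and oxygen are neighbours. N8 is now a neutral ring nitrogen that keeps its allyl group, and C5 is a stereocentre that bears the carbonate oxygen. Counted from the separated molecules: electronic energies, gas phase, geometries from B3LYP-D3(BJ)/def2-SVP throughout. This step's barrier is 8.4 kcal/mol at B3LYP-D3(BJ)/def2-SVP and 13.2 kcal/mol at B3LYP-D3(BJ)/def2-TZVP: it moves by +4.8 kcal/mol. Eight of ten of the 299 steps of its class computed alike show a move between +4.3 kcal/mol and +6.6 kcal/mol, with a median of +5.5 kcal/mol: this step lies inside that span. In eight of ten or more of these steps the class's median, added to the barrier at B3LYP-D3(BJ)/def2-SVP, gave the barrier at B3LYP-D3(BJ)/def2-TZVP to within 1.2 kcal/mol: on a next step of the class computed alike allow for that much. For this step the sum is 13.9 kcal/mol and the barrier at B3LYP-D3(BJ)/def2-TZVP 13.2 kcal/mol: 0.7 kcal/mol apart, within the allowance; taken as it is, the barrier at B3LYP-D3(BJ)/def2-SVP misses that at B3LYP-D3(BJ)/def2-TZVP by 4.8 kcal/mol; this step is itself among the 299 steps counted.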